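Let's start with what you can read off the drawing, with no energy in view. Take `C[C:1]1(C)[C:5](=O)[CH:4]=[C:3]1[N+](=O)[O-]` and look at its skeleton. It is a ring of four carbons, and each of those carbons carries something different. C1 bears two methyl groups and has no hydrogen. Bonded to it stands C5, the carbonyl carbon, and bonded to C5 stands C4, which carries the ring's one hydrogen. C3 bears the nitro group, with its formal plus on nitrogen and its formal minus on one oxygen, and C3 is bonded to C1 as well. So C3 and C4 share the ring's double bond, and every other bond in the ring is single.

What does the step do to this ring? Here is the reaction as drawn: `C[C:1]1(C)[C:5](=O)[CH:4]=[C:3]1[N+](=O)[O-]>>C[C:1](C)=[C:3]([N+](=O)[O-])[CH:4]=[C:5]=O`. Which bond is gone on the right-hand side? C1-C5 breaks, and the ring is lost. That bond joins the carbon with the two methyl groups to the carbonyl carbon. What happens to the other ring bonds? C5-C4 rises to a double bond, C3-C1 rises to a double bond, and C4-C3 drops to a single bond. Where does the hydrogen go? It stays on C4, and no hydrogen moves in this step. The nitro group stays on C3, and the oxygen stays on C5.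

Now read the product `C[C:1](C)=[C:3]([CH:4]=[C:5]=O)[N+](=O)[O-]` from one end of its chain: C1 with its two methyl groups, a double bond to C3 with its nitro group, a single bond to C4 with its hydrogen, a double bond to C5, and a double bond to oxygen. The stretch from C4 through C5 to oxygen is a ketene. One bond breaks, no new bond forms, and three bonds change order. How high is the pass between these two structures?

Each number in a solvent rests on single points at the gas-phase geometries, in electronic energy at B3LYP-D3(BJ)/def2-SVP, and is set against the gas phase; the barrier is counted from the minimum at the reactant end of the path; up to 0.5 kcal/mol counts as about the same. The calculation gives this ring opening a barrier of 24.6 kcal/mol in the gas phase. With the conductor-like model, acetonitrile raises the barrier by 0.9 kcal/mol; toluene raises it by 0.5 kcal/mol: the second counts as about the same as in the gas phase. With SMD, acetonitrile raises the barrier by 1.2 kcal/mol; toluene raises it by 0.8 kcal/mol. Which of the two continuum models is used, the conductor-like one or SMD, moves the barrier by no more than 0.5 kcal/mol for either solvent. Charges are IAO charges. The labelled atoms are, as drawn, the four ring carbons C1, C3, C4 and C5, where C1-C5 breaks, C5-C4 rises to a double bond, C3-C1 rises to a double bond and C4-C3 drops to a single bond. At the transition state the labelled atoms bear about as much charge, signs aside, as at the reactant end of the path. Take 100 steps computed alike whose labelled atoms bear about as much charge, signs aside, at the transition state: acetonitrile in the conductor-like model lowers the barrier in 48 of them, leaves it about the same in 35 and raises it in 17; this step is among the 17 with the higher barrier; in SMD acetonitrile raises this step's barrier.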